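Look at this step with me, class: `C(=O)(N(C(=O)c1ccccc1)c1n[c:1]([Cl:2])c2c(n1)nn(C)c2)c1ccccc1.[n-:8]1nccc1>>[n:8]1(cccn1)-[c:1]1nc(N(C(c2ccccc2)=O)C(c2ccccc2)=O)nc2nn(cc12)C.[Cl-:2]`. The forecaster's first thought on seeing these structures was that C1 should be a well activated carbon. It reasoned that negative charge could move onto both nitrogens of the pyrimidine ring. The forecaster thought the dibenzoylamino group would add inductive withdrawal, since its two carbonyl groups should tie up the nitrogen lone pair. The forecaster expected the fused ring with its methyl group to give back only a little. It concluded that the ring would remain a good electrophile.

The change drawn is an attack by an anionic nucleophile on an aromatic carbon that carries a halogen. In the drawing, C1 carries Cl2, and N8 is a ring nitrogen of the pyrazolide. C1-N8 forms and C1-Cl2 breaks.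

What should the transition state look like, then? The forecaster reasoned that the pyrazolide would be a delocalised, moderately weak nucleophile and that chloride would be a good leaving group. It expected at most a very shallow adduct. It pictured a transition state with C1-N8 well developed and C1-Cl2 only moderately stretched.

And how high should the barrier be? The forecaster pictured the two partners as strongly bound to each other, through contacts to ring hydrogens or to the benzoyl groups. It reasoned that part of that binding would have to be given up to reach the attacking geometry. It expected the flow of charge into the ring to recover much of that cost. The forecaster reasoned that a bare anion in the gas phase would have nothing to shed, and it guessed a figure for the barrier from that.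

Now you can open the calculation. OrbMol v2 (a neural network potential) gave energies and structures. Gas-phase electronic energy is meant, counted from the two partners' complex. The charges and the Wiberg bond orders stem from GFN2-xTB.

So, how high is it? The computation yields a 5.6 kcal/mol barrier. The blind forecast of 10.0 kcal/mol for the barrier turned out 4.4 kcal/mol too high. Only one starting conformer and arrangement of the partners was followed.

Compare the two sides of the step and you get a -33.6 kcal/mol reaction energy, between the minima at either end, with the products still together as one complex.

Where does the charge go? The pyrazolide has given up electron density at the saddle point, and the substrate has taken up electron density at the saddle point.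

Now take the new bond. The product has C1-N8 measuring 1.40 Å at the end of the path. What about the saddle point? There you find C1-N8 of length 2.15 Å at the transition state. The forecast of 1.85 Å for C1-N8 turned out 0.30 Å too short.

Look at the bond orders next. The saddle point carries a bond order of 0.30 for C1-N8 and a bond order of 0.93 for C1-Cl2.

And the bond to chlorine? The reactant has C1-Cl2 at 1.73 Å at the start of the path, and the saddle point has C1-Cl2 of length 1.76 Å at the saddle. The guess of 2.10 Å for C1-Cl2 turned out 0.34 Å too long. The potential mimics ωB97M-V in def2-TZVPD. The energy of the saddle point was lowered by three tenths of a kcal/mol, a correction fitted to DFT on related steps.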